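Start with what the drawing alone can tell, and trust nothing else yet: `c1ccc([CH:7]=[N+:2]=[N-:4])cc1.COC(OC)[C:3]#[CH:9]>>COC(OC)[C:3]1=[CH:9][C@H:7](c2ccccc2)[N:2]=[N:4]1`. On the left, C7 carries a phenyl ring and one hydrogen. It is bonded to N2, which is bonded to the terminal N4; N2 bears the formal positive charge and N4 the formal negative one. In the other molecule, C9 is the terminal alkyne carbon with its one hydrogen, and C3 is bonded to a carbon that bears two methoxy groups and a hydrogen.

What has to change? Two bonds form, C7-C9 and N4-C3, and a ring of five atoms closes. C7-N2 drops to a single bond, and C3-C9 drops from a triple to a double bond. The phenyl ring stays on C7, and the carbon with the methoxy groups stays on C3.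

As drawn, from left to right, this step is a 1,3-dipolar cycloaddition of a diazo compound to an alkyne.

A name, though, is no energy. Two questions remain open: how high is the climb, and how far down does the product lie?

On the climb, the forecaster reasoned that conjugation with the phenyl group would stabilize the diazo compound and raise the barrier somewhat. It reasoned that the acetal group would activate the alkyne only weakly. On the second question, the forecaster reasoned that two pi bonds would give way to two sigma bonds and that the ring would keep a conjugated double bond. It expected the high energy of the diazo compound to add to the release. It expected the lost phenyl conjugation to offset some of this.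

A figure can be weighed only once its terms are pinned down. What follows is electronic energy at ωB97M-V/def2-TZVP on geometries from B3LYP-D3(BJ)/def2-SVP in the gas phase, with each barrier counted from the separated molecules, wherever nothing else is named.

How high, then, is the saddle point, where the five reacting atoms form a ring? The calculation finds a barrier of 14.3 kcal/mol in electronic energy above the separated molecules at ωB97M-V/def2-TZVP//B3LYP-D3(BJ)/def2-SVP in the gas phase. The blind forecast of 14.0 kcal/mol for the barrier in electronic energy above the separated molecules at ωB97M-V/def2-TZVP//B3LYP-D3(BJ)/def2-SVP in the gas phase lies 0.3 kcal/mol under the calculated value and counts as a hit.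

Is that figure tied to one method? Keeping the structures of the saddle point and of the minima on both sides as B3LYP-D3(BJ)/def2-SVP gave them, the barrier in electronic energy above the separated molecules in the gas phase is 11.0 kcal/mol at B3LYP-D3(BJ)/def2-SVP, 14.2 kcal/mol at M06-2X/6-311+G(d,p), 10.2 kcal/mol at PBE0-D3(BJ)/def2-SVP and 14.3 kcal/mol at ωB97M-V/def2-TZVP.

What does each change of method do, measured from the method that made the geometries? In electronic energy in the gas phase, the change from B3LYP-D3(BJ)/def2-SVP to M06-2X/6-311+G(d,p)//B3LYP-D3(BJ)/def2-SVP raises the barrier, counted from the separated molecules, by 3.2 kcal/mol. In electronic energy in the gas phase, the change from B3LYP-D3(BJ)/def2-SVP to PBE0-D3(BJ)/def2-SVP//B3LYP-D3(BJ)/def2-SVP moves the barrier, counted from the separated molecules, by 0.8 kcal/mol: the two values count as about the same.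

What of the surroundings? The barrier, counted from the separated molecules, rises by 1.6 kcal/mol on the way from the gas phase into a conductor-like polarizable continuum model of acetonitrile, at B3LYP-D3(BJ)/def2-SVP, in electronic energy. With the second model, the barrier, counted from the separated molecules, rises by 1.1 kcal/mol on the way from the gas phase into the SMD (solvation model based on density) continuum model of acetonitrile, at B3LYP-D3(BJ)/def2-SVP, in electronic energy. Turning to the other medium, the barrier, counted from the separated molecules, moves by 1.0 kcal/mol on the way from the gas phase into a conductor-like polarizable continuum model of toluene, at B3LYP-D3(BJ)/def2-SVP, in electronic energy: the two values count as about the same. With its second model, the barrier, counted from the separated molecules, moves by 0.5 kcal/mol on the way from the gas phase into the SMD (solvation model based on density) continuum model of toluene, at B3LYP-D3(BJ)/def2-SVP, in electronic energy: the two values count as about the same.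

Where does the step lead? The path has a -48.0 kcal/mol reaction energy in electronic energy between the minima at the two ends of the path at ωB97M-V/def2-TZVP//B3LYP-D3(BJ)/def2-SVP in the gas phase. The geometry's own method yields a -41.7 kcal/mol reaction energy in electronic energy between the minima at the two ends of the path at B3LYP-D3(BJ)/def2-SVP in the gas phase. The step delivers a -54.6 kcal/mol reaction energy in electronic energy between the separate, relaxed molecules of the two sides at ωB97M-V/def2-TZVP//B3LYP-D3(BJ)/def2-SVP in the gas phase. The blind forecast of -50.0 kcal/mol for the reaction energy in electronic energy between the separate, relaxed molecules of the two sides at ωB97M-V/def2-TZVP//B3LYP-D3(BJ)/def2-SVP in the gas phase lies 4.6 kcal/mol over the calculated value.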